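`CC(C)=[C:4]1[O:1][C:7](=O)[C@H:6]1c1ncco1`

Take C6-C4 and C7-O1: what happens to these two bonds in this reaction? `CC(C)=[C:4]1[O:1][C:7](=O)[C@H:6]1c1ncco1>>CC(C)=[C:4]=[O:1].O=[C:7]=[CH:6]c1ncco1`

As drawn, from left to right, this step is a [2+2] cycloreversion of a 4-alkylidene beta-lactone to two ketenes.

What is the reactant? It is a four-membered ring of C4, O1, C7 and C6. C7 carries a carbonyl oxygen outside the ring. C4 carries a double bond out to a carbon with two methyl groups. C6 is a stereocentre as drawn, with one hydrogen and an oxazole ring, joined through the carbon between that ring's nitrogen and oxygen.

What changes? C6-C4 breaks and C7-O1 breaks, and the ring opens into two molecules. O1-C4 rises to a double bond, and C6-C7 rises to a double bond. What are the two molecules? In the first ketene, C4 stands between O1 and the carbon with the two methyl groups. In the second, C7 stands between its carbonyl oxygen and C6, and C6 is a stereocentre no more.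

The level is B3LYP-D3(BJ)/def2-SVP throughout, and the kind of energy is electronic; a solvent model enters by single points alone, on the geometries optimised in the gas phase; a barrier is counted from the reactant at its lowest located minimum.

For this step a barrier of 55.4 kcal/mol in the gas phase stands beside one of 51.3 kcal/mol in a conductor-like polarizable continuum model of acetonitrile; the shift with the change of medium is -4.1 kcal/mol.

With 55 steps of this class counted, the barrier shifts by a median of -4.7 kcal/mol, in eight of ten steps by -7.1 kcal/mol to -2.9 kcal/mol; this step, itself counted, lies within that span.

Where a further step of this class comes in, the barrier in the conductor-like model of acetonitrile is estimated as the one in the gas phase less 4.7 kcal/mol, in most cases within 2.4 kcal/mol, the farthest that the span runs from its median; the margin takes up the spread of the shift: how near a continuum model comes to a real solvent is another matter; the margin of this class is larger than half of its median shift (2.4 kcal/mol against 4.7 kcal/mol): in eight of ten counted steps the barrier shifts the same way, by -7.1 kcal/mol at one end and -2.9 kcal/mol at the other.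

Worked through for this step, 55.4 kcal/mol less 4.7 kcal/mol equals 50.7 kcal/mol, beside 51.3 kcal/mol computed in the conductor-like model of acetonitrile; the two lie 0.6 kcal/mol apart, inside the margin; without the 4.7 kcal/mol of the rule the gap is 4.1 kcal/mol.

How often such an estimate holds was counted on some computed cases of the class; for further cases it may hold less often.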